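In `CC(C)/[CH:4]=[S+:5]/[O-:8].C1CC1[CH:3]=[CH2:7]>>CC(C)[C@@H:4]1[S:5][O:8][CH2:7][C@H:3]1C1CC1` two bonds form, C4-C3 and O8-C7, and none breaks as drawn. C4-S5 drops to a single bond, and C3-C7 drops to a single bond. The molecule `CC(C)/[CH:4]=[S+:5]/[O-:8]` brings the chain C4, S5, O8, with a positive formal charge on S5 and a negative one on O8, and an isopropyl group on C4. The partner `[CH2:7]=[CH:3]C1CC1` brings C3 and C7, the two carbons of its double bond. The ring in `CC(C)[C@@H:4]1[S:5][O:8][CH2:7][C@H:3]1C1CC1` has five atoms as drawn: C4, S5, O8, C7 and C3.

What differs between the two reactions? The group on C3, and nothing else. In the cyclopropyl member C3 bears a cyclopropyl ring. In the allyl member, with `C=CC[CH:3]=[CH2:7]` as the partner, C3 bears an allyl group. C7 is a methylene end in both. C3 is one end of the new bond C4-C3, and the varied group stands directly on that atom. Does a change at this position move the barrier, and in which direction? Does it reach C4-C3 alone, or also O8-C7 at the other end of the double bond?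

How high is the barrier in each member? Unless something else is named, an energy here is an electronic energy at ωB97M-V/def2-TZVP on geometries from B3LYP-D3(BJ)/def2-SVP in the gas phase and a barrier is counted from the separated molecules. In the calculation, going from the cyclopropyl member to the allyl member lowers the barrier in electronic energy above the separated molecules at ωB97M-V/def2-TZVP//B3LYP-D3(BJ)/def2-SVP in the gas phase by 1.7 kcal/mol, from 23.4 kcal/mol to 21.7 kcal/mol.

Now the transition states themselves. In each member the reacting atoms form a ring of five atoms there, and each transition state is exo. Where on the path do they stand, and how far have the bonds come? Bond orders are Wiberg bond orders in the IAO basis, at B3LYP-D3(BJ)/def2-SVP. Along the path, the transition state is early in both members.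

The varied group stands on C3, and C4-C3 is the bond to ask about next, with O8-C7 beside it. How do the two compare in the cyclopropyl member? There, at the transition state of the cyclopropyl member, C4-C3 and O8-C7 are about equally far along. And across the pair? Set side by side, the two members are about the same in the mean share of their change in bond order that the two forming bonds have made, the share of its change in bond order that C4-C3 has made, the share of its change in bond order that O8-C7 has made and the synchronicity, all at the transition state.

Where does the step end? Both products hold the five-membered ring of C4, S5, O8, C7 and C3, with the varied group on C3. For the whole step, the reaction energy in electronic energy between the separate, relaxed molecules of the two sides at ωB97M-V/def2-TZVP//B3LYP-D3(BJ)/def2-SVP in the gas phase for the cyclopropyl member, -35.2 kcal/mol, and that for the allyl member, -36.2 kcal/mol, are about the same.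

A second pair of barriers closes the comparison. The barrier in electronic energy above the separated molecules at B3LYP-D3(BJ)/def2-SVP in the gas phase for the allyl member, 10.6 kcal/mol, is lower than that for the cyclopropyl member, 12.2 kcal/mol.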